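`C[n:7]1[n:4][n:3][c:2](CC(F)(F)F)[n:5]1`

A: In the tetrazole ring, N7 carries a methyl group and C2 carries a trifluoroethyl group, a methylene with a trifluoromethyl group on it. N4 and N3 carry no substituent, and N5 carries none either. The ring has five members, four of them nitrogen. The step as drawn reads `C[n:7]1[n:4][n:3][c:2](CC(F)(F)F)[n:5]1>>C[N-:7][N+:5]#[C:2]CC(F)(F)F.[N:4]#[N:3]`.

B: What sits between the two substituted atoms?

A: On one side N5 alone, joined to both N7 and C2. On the other side the pair N4 and N3, with N4 on N7 and N3 on C2.

B: And the class of the step?

A: As drawn, from left to right, this step is a loss of dinitrogen from a 2,5-disubstituted tetrazole to a nitrile imine.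

B: Which bonds must break?

A: Two, as drawn: C2-N3 and N7-N4. That frees N4 and N3 as `N#N`, with a triple bond between them.

B: What remains of the ring?

A: The open chain `C[N-:7][N+:5]#[C:2]CC(F)(F)F`. N7 keeps its methyl group and C2 keeps its trifluoroethyl group.

B: Which atoms are bonded to N5 in that chain?

A: N7 and C2, the same two as in the ring. As drawn, N5 and C2 share a triple bond, N5 bears a positive formal charge and N7 a negative one.

B: Give me the terms for the energies and the bond orders.

A: The level is B3LYP-D3(BJ)/def2-SVP in the gas phase and the energies are given in electronic energy, unless something else is named; a barrier is counted from the minimum at the reactant end of the path. The charges are IAO charges and the bond orders are of Wiberg's kind, in the IAO basis. The path has a single stage.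

B: Name the bonds to watch along it.

A: Take C2-N3 and N7-N4, the two drawn as breaking. 49% into the stretch of the path in which the bonds change, the electronic energy at B3LYP-D3(BJ)/def2-SVP in the gas phase stands at 42.1 kcal/mol above the minimum at the reactant end of the path; C2-N3 is 1.61 Å long (bond order 0.80), N7-N4 is 2.12 Å long (0.44).

B: Where does the transition state lie?

A: The transition state lies at 60% of the stretch of the path in which the bonds change. Judged by how far the bond changes have come, the transition state is late.

B: How high does it stand?

A: The calculation finds a barrier of 45.1 kcal/mol in electronic energy above the minimum at the reactant end of the path at B3LYP-D3(BJ)/def2-SVP in the gas phase. Beside that stands a barrier of 52.3 kcal/mol in electronic energy above the minimum at the reactant end of the path at ωB97M-V/def2-TZVP//B3LYP-D3(BJ)/def2-SVP in the gas phase.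

B: Further on, how do C2-N3 and N7-N4 stand?

A: 98% into the stretch of the path in which the bonds change, the electronic energy at B3LYP-D3(BJ)/def2-SVP in the gas phase stands at 33.7 kcal/mol above the minimum at the reactant end of the path; C2-N3 is 2.43 Å long (bond order 0.07), N7-N4 is 2.53 Å long (0.07). The point at 98% of that stretch is not the path's end: its energy stands 9.0 kcal/mol above the minimum at the product end of the path. The step has a reaction energy in electronic energy between the minima at the two ends of the path at B3LYP-D3(BJ)/def2-SVP in the gas phase that comes to 24.7 kcal/mol.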